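In `Fc1ccc([N:4]=[N+:9]=[N-:2])cc1` the nitrogen N4 carries the para-fluorophenyl ring, N9 is the central atom of the azide and N2 its free end. In `C/[CH:5]=[CH:7]/C=O` the carbon C5 carries a methyl group and C7 the formyl group. The product `C[C@@H:5]1[N:2]=[N:9][N:4](c2ccc(F)cc2)[C@H:7]1C=O` contains a ring of five atoms, in which N4-C7 and N2-C5 are new bonds and C7-C5 and N4-N9 each drop to a single bond.

The forecaster reasoned that the formyl group polarizes the alkene and that the azide mainly donates into it. It thought N4 to be the nucleophilic end of the azide and C5 the electrophilic end of the enal, so that joining N4 to C7 should cost something extra. The methyl group on C5 was expected to add a further small cost, while the s-trans shape and the remote fluorine should change next to nothing. For the reaction energy, the forecaster argued that trading two pi bonds for two sigma bonds should release much energy, and that part of it would be given back through the lost delocalization of the azide and the aryl group.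

The question of how high the saddle point lies needs a convention: unless something else is named, an energy here is an electronic energy at ωB97M-V/def2-TZVP on geometries from B3LYP-D3(BJ)/def2-SVP in the gas phase, and a barrier is counted from the separated molecules. The calculation finds a barrier in electronic energy above the separated molecules at ωB97M-V/def2-TZVP//B3LYP-D3(BJ)/def2-SVP in the gas phase that comes to 20.2 kcal/mol. On this number, the blind forecast of 22.5 kcal/mol for the barrier in electronic energy above the separated molecules at ωB97M-V/def2-TZVP//B3LYP-D3(BJ)/def2-SVP in the gas phase came out 2.3 kcal/mol too high. The blind forecast of -28.0 kcal/mol for the reaction energy in electronic energy between the separate, relaxed molecules of the two sides at ωB97M-V/def2-TZVP//B3LYP-D3(BJ)/def2-SVP in the gas phase came out 1.3 kcal/mol too low, which counts as a hit.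

The same saddle point can be quoted in other kinds of energy. As a start, going from electronic energy to electronic energy with zero-point energy at B3LYP-D3(BJ)/def2-SVP in the gas phase raises the barrier, counted from the separated molecules, by 1.1 kcal/mol. The enthalpy of activation is the difference in enthalpy between the saddle point and the reactants, with the vibrational and thermal terms of both sides included. In the computed frequencies, going from electronic energy to enthalpy at B3LYP-D3(BJ)/def2-SVP in the gas phase moves the barrier, counted from the separated molecules, by 0.5 kcal/mol, which counts as about the same. With the harmonic free energy the optimised structures give a barrier in free energy (harmonic, 1 atm) above the separated molecules at ωB97M-V/def2-TZVP//B3LYP-D3(BJ)/def2-SVP in the gas phase that comes to 34.0 kcal/mol. When the low modes are treated after Grimme, the result is a barrier in free energy (low modes after Grimme, 1 atm) above the separated molecules at ωB97M-V/def2-TZVP//B3LYP-D3(BJ)/def2-SVP in the gas phase that comes to 34.9 kcal/mol. Changing the standard state of this last quantity leaves a barrier in free energy (low modes after Grimme, 1 M) above the separated molecules at ωB97M-V/def2-TZVP//B3LYP-D3(BJ)/def2-SVP in the gas phase that comes to 33.0 kcal/mol.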